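The bonds to be made and broken carry their atom labels in the reaction as drawn, `CC(C)CC[CH2:8][C:3](=O)[N:2]=[N+:9]=[N-:6]>>CC(C)CC[CH2:8][N:2]=[C:3]=O.[N:9]#[N:6]`. As drawn, from left to right, this step is a Curtius rearrangement. One bond forms, C8-N2. Two bonds break, C8-C3 and N2-N9. The left side holds a single molecule, the acyl azide `CC(C)CC[CH2:8][C:3](=O)[N:2]=[N+:9]=[N-:6]`. Its carbonyl carbon C3 bears a doubly bonded oxygen, the methylene carbon C8 and the azide nitrogen N2. C8 carries two hydrogens and begins a chain of two further methylene groups, which ends in a carbon bearing two methyl groups. The azide group is the chain of N2, N9 and N6, drawn with two double bonds, a formal positive charge on N9 and a formal negative charge on N6. The right side holds two molecules. One is the isocyanate `CC(C)CC[CH2:8][N:2]=[C:3]=O`. C8 passes from C3 to N2. C3-N2 rises to a double bond, and C3 now stands between N2 and the oxygen, with a double bond to each. The other molecule is dinitrogen, `[N:9]#[N:6]`, built from N9 and N6, and N9-N6 is drawn there as a triple bond. Neither product carries a formal charge. The geometries come from B3LYP-D3(BJ)/def2-SVP and stay the same at both levels; a reaction energy is the difference between the separate, relaxed molecules of the two sides; all energies are electronic energies in the gas phase. From B3LYP-D3(BJ)/def2-SVP to ωB97M-V/def2-TZVP this step's reaction energy goes from -43.2 kcal/mol to -52.0 kcal/mol: the reaction energy shifts by -8.8 kcal/mol. Over 224 counted steps of this class, shifts run from -9.6 kcal/mol to -8.6 kcal/mol in eight cases of ten, with a median of -9.1 kcal/mol; this step is among those counted and lies inside that span. As to a further step of the class, the class's rule gives its reaction energy at ωB97M-V/def2-TZVP as the one at B3LYP-D3(BJ)/def2-SVP less 9.1 kcal/mol, usually to within 0.5 kcal/mol (how far the span above reaches from its median); that margin is on the change of level alone. For this step the rule yields -43.2 kcal/mol less 9.1 kcal/mol, that is -52.3 kcal/mol; at ωB97M-V/def2-TZVP the calculation gives -52.0 kcal/mol; the difference, 0.3 kcal/mol, is inside the margin.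

How often such an estimate holds was counted on some computed cases of the class; for further cases it may hold less often.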